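Both reactions use the same ketone, `O=C1CCC1`, with its four-membered ring, and in both an alcohol passes two hydrogens to that ketone and leaves as an aldehyde. Drawn for the dimethoxymethyl member, the reaction is `COC(OC)[CH2:8][OH:2].C1C[C:3](=[O:6])C1>>COC(OC)[CH:8]=[O:2].C1C[CH:3]([OH:6])C1`. H8 moves from C8 to C3 and H2 moves from O2 to O6, in the same step: H8-C3 and H2-O6 form, while H8-C8 and O2-H2 break. C8-O2 rises to a double bond and C3-O6 drops to a single bond, giving `OC1CCC1` from the ketone in both reactions.

One thing is altered. The group on C8 is dimethoxymethyl in `COC([CH2:8][OH:2])OC` and difluoromethyl in `[OH:2][CH2:8]C(F)F`, with `COC([CH:8]=[O:2])OC` and `[O:2]=[CH:8]C(F)F` as the matching aldehydes. The group is bonded directly to C8, a reacting atom whose bond to H8 breaks, and its own fluorine or oxygen atoms take part in none of the bonds drawn as forming or breaking.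

Three questions are open. How high is the barrier in each member? What happens at the transition state to the bonds around C8 and its neighbour O2? And where does each step end?

Here the level is ωB97M-V/def2-TZVP//B3LYP-D3(BJ)/def2-SVP in the gas phase, energies are told in electronic energy and a barrier is measured from the separated molecules, save where something else is named. For the barrier itself, from the difluoromethyl member to the dimethoxymethyl member the barrier in electronic energy above the separated molecules at ωB97M-V/def2-TZVP//B3LYP-D3(BJ)/def2-SVP in the gas phase goes down by 1.8 kcal/mol, from 34.6 kcal/mol to 32.8 kcal/mol.

Now the transition states. Bond orders are Wiberg bond orders in the IAO basis, at B3LYP-D3(BJ)/def2-SVP. The bond to ask about next is H8-C8, on the carbon that carries the group, and with it H8-C3, which shares its hydrogen. For this hydrogen, H8-C8 and H8-C3 are about equally far along at the transition state of the difluoromethyl member, and H8-C8 and H8-C3 are about equally far along at the transition state of the dimethoxymethyl member. H2 travels between the two oxygens, O2 and O6, and its two bonds are the remaining pair. In the calculation, H2-O6 and O2-H2 are about equally far along at the transition state of the difluoromethyl member, and H2-O6 and O2-H2 are about equally far along at the transition state of the dimethoxymethyl member.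

Where along the path does the saddle point stand? The transition state is central in both members. Set side by side, the two members are about the same in the mean share of their change in bond order that the four forming and breaking bonds have made, the share of its change in bond order that H8-C3 has made, the share of its change in bond order that H2-O6 has made, the share of its change in bond order that H8-C8 has made, the share of its change in bond order that O2-H2 has made and the synchronicity, all at the transition state.

The end of the step is the open question that remains. The reaction energy in electronic energy between the separate, relaxed molecules of the two sides at ωB97M-V/def2-TZVP//B3LYP-D3(BJ)/def2-SVP in the gas phase for the difluoromethyl member, 12.7 kcal/mol, is higher than that for the dimethoxymethyl member, 9.9 kcal/mol.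

The closing comparison returns to the barriers: the barrier in electronic energy above the separated molecules at B3LYP-D3(BJ)/def2-SVP in the gas phase for the difluoromethyl member, 24.8 kcal/mol, and that for the dimethoxymethyl member, 24.2 kcal/mol, are about the same.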